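`C[C:9]#[N+:3][CH2-:8].C[C:1]#[C:4]c1ccco1`

Bonds to make: C9-C1 and C8-C4. Bonds to break: none, as drawn. The whole reaction, so I can reread it later: `C[C:9]#[N+:3][CH2-:8].C[C:1]#[C:4]c1ccco1>>C[C:9]1=[N:3][CH2:8][C:4](c2ccco2)=[C:1]1C`.

Left partner, `C[C:9]#[N+:3][CH2-:8]`. The working part is a chain of three atoms, C9, N3 and C8. C9 carries a methyl group and is triple-bonded to N3, which bears the formal plus charge. C8 is a methylene end with the formal minus charge, attached to N3. Right partner, `C[C:1]#[C:4]c1ccco1`, is an alkyne: C1 carries a methyl group, and C4 carries the furan ring, attached through the ring carbon next to the oxygen.

Product, `C[C:9]1=[N:3][CH2:8][C:4](c2ccco2)=[C:1]1C`. Read it around the new ring: C9, N3, C8, C4, C1, back to C9. The drawing has no formal charges left. C1-C4 is a triple bond on the left of the arrow and a double bond on the right, and so is C9-N3. C1 keeps its methyl group, C9 keeps its methyl group, and C4 keeps the furan ring. Note for later: the two methyl-bearing carbons, C9 and C1, end up neighbours in the ring, and so do C8 and C4. The product holds a five-membered ring with one nitrogen in it, beside the furan ring.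

The step drawn here, read from left to right, is a 1,3-dipolar cycloaddition of a nitrile ylide to an alkyne.

Two bookkeeping notes before any numbers. Unless something else is named, an energy here is an electronic energy at B3LYP-D3(BJ)/def2-SVP in the gas phase, and a barrier is counted from the complex of the two partners. Charges are IAO charges and bond orders are Wiberg bond orders in the IAO basis.

The four atoms to watch are C9, C1, C8 and C4. 24% into the stretch of the path in which the bonds change, the electronic energy at B3LYP-D3(BJ)/def2-SVP in the gas phase stands at 11.2 kcal/mol above the complex of the two partners; C9-C1 is 2.49 Å long (bond order 0.16), C8-C4 is 2.64 Å long (0.13).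

Where does the transition state lie? The transition state lies at 29% of the stretch of the path in which the bonds change. Judged by how far the bond changes have come at the transition state, 17% on average (under 40% early, over 60% late), the transition state is early; the per cent of the stretch says where it lies on the way, which is another measure.

How high is the barrier? The calculation gives the step an 11.3 kcal/mol barrier in electronic energy above the complex of the two partners at B3LYP-D3(BJ)/def2-SVP in the gas phase. Beside it stands a 12.3 kcal/mol barrier in electronic energy above the complex of the two partners at ωB97M-V/def2-TZVP//B3LYP-D3(BJ)/def2-SVP in the gas phase.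

Now the two new bonds. Do C9-C1 and C8-C4 change together, or one after the other? Along the path C8-C4 and C9-C1 change together. C9-C1 and C8-C4 are about equally far along at the transition state. C9-C1 is half changed at 55% of the stretch of the path in which the bonds change, and C8-C4 is half changed at 54% of that stretch. The path runs in one stage.

Same four atoms once more: C9 with C1, C8 with C4. 100% into the stretch of the path in which the bonds change, the electronic energy at B3LYP-D3(BJ)/def2-SVP in the gas phase stands at 64.5 kcal/mol below the complex of the two partners; C9-C1 is 1.61 Å long (bond order 1.01), C8-C4 is 1.58 Å long (0.97). The point at 100% of that stretch is not the path's end: its energy stands 23.6 kcal/mol above the minimum at the product end of the path. The reaction comes to a -88.1 kcal/mol reaction energy in electronic energy between the minima at the two ends of the path at B3LYP-D3(BJ)/def2-SVP in the gas phase.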